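The question is which bonds the step `C[Se@:7](=[O:9])[C:1](C)(CC(F)(F)F)[CH3:6]>>C[Se:7][OH:9].C[C:1](CC(F)(F)F)=[CH2:6]` makes and breaks, what sits at its reacting atoms, and what its computed barrier comes to.

As drawn, from left to right, this step is a selenoxide syn elimination.

H6-O9 forms, H6-C6 breaks and C1-Se7 breaks. In the same step C6-C1 rises to a double bond and Se7-O9 drops to a single bond. In the reactant, Se7 carries a methyl group, O9 through a double bond, and C1, and it is a stereocentre as drawn. Besides Se7, C1 carries three carbon groups: a methyl group, the methyl carbon C6 that holds H6, and a methylene carbon bearing a trifluoromethyl group. O9 carries no hydrogen in the reactant. One product is a chain of a methyl group, Se7, O9 and H6, joined by single bonds. The other is an alkene with a methylene end at C6, and its C1 carries a methyl group and the methylene carbon with the trifluoromethyl group. At the saddle point the reacting atoms Se7, O9, H6, C6 and C1 form a ring of five atoms.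

Nothing was optimised in a solvent model: the gas-phase geometries are kept, and the energy in such a model is computed on them as they are; the level is B3LYP-D3(BJ)/def2-SVP throughout, and the kind of energy is electronic; each barrier stands above the reactant at its lowest located minimum.

This step's barrier is 19.3 kcal/mol in a conductor-like polarizable continuum model of acetonitrile and 19.0 kcal/mol in the SMD (solvation model based on density) continuum model of acetonitrile; that makes a shift of -0.3 kcal/mol.

With 148 steps of this class counted, eight of ten shifts lie from -0.7 kcal/mol to -0.1 kcal/mol, around a median of -0.4 kcal/mol; this step is one of the counted; it lies within that span.

Where a further step of this class comes in, its barrier in the conductor-like model of acetonitrile less 0.4 kcal/mol stands for the one in the SMD model of acetonitrile, in most cases within 0.3 kcal/mol, the span's greatest distance from the median; the margin is as wide as the shift scatters in the class and says nothing of a model's accuracy; more than half of the median shift is margin here (0.3 kcal/mol of 0.4 kcal/mol): the direction carries to a further step, the size much less so.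

On the present step 19.3 kcal/mol less 0.4 kcal/mol comes out at 18.9 kcal/mol, beside 19.0 kcal/mol computed in the SMD model of acetonitrile; the two lie 0.1 kcal/mol apart, inside the margin; the barrier in the conductor-like model of acetonitrile, left as it is, lies 0.3 kcal/mol from the value computed in the SMD model of acetonitrile.

How often such an estimate holds was counted on some computed cases of the class; for further cases it may hold less often.

On the same geometries the more reliable ωB97M-V/def2-TZVP puts this step's gas-phase barrier 8.2 kcal/mol higher than B3LYP-D3(BJ)/def2-SVP does.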